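`c1ccc(O[C@@H:3]2[CH2:4][C:9](c3ccccc3)=[N:1]2)cc1`

The one bond that has to break is C4-C3, in the step `c1ccc(O[C@@H:3]2[CH2:4][C:9](c3ccccc3)=[N:1]2)cc1>>c1ccc(O/[CH:3]=[N:1]/[C:9](c2ccccc2)=[CH2:4])cc1`. Nothing forms between atoms that start out unbonded.

The step drawn here, read from left to right, is a four-electron ring opening of a 1-azetine.

Take the left side atom by atom. The four-membered ring holds N1, C3, C4 and C9. C3 carries the phenoxy group and a hydrogen, C4 is a methylene carbon between C3 and C9, and C9 carries the phenyl group and the double bond to N1. On the right side an open chain runs from C3 through N1 and C9 to C4, with the phenoxy group still on C3 and the phenyl group still on C9. C4-C9 rises to a double bond, N1-C3 rises to a double bond, and C9-N1 drops to a single bond.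

How far does C4-C3 have to stretch to reach the saddle point? The calculation has C4-C3 at 1.56 Å at the reactant end of the path and C4-C3 at 2.07 Å at the transition state.

How much of the bonding has shifted at that stretch? Bond orders are Wiberg bond orders in the IAO basis and charges are IAO charges, at B3LYP-D3(BJ)/def2-SVP. C4-C3 has made 48% of its change in bond order at the transition state. The optimised structure carries C4-C3 with a bond order of 0.52. Beside it stand C4-C9 with a bond order of 1.30, N1-C3 with a bond order of 1.27 and C9-N1 with a bond order of 1.47.

Does charge gather on either end of the breaking bond? The methylene carbon has -0.32 e on C4 at the reactant end of the path and -0.39 e on C4 at the transition state. The carbon with the phenoxy group has 0.20 e on C3 at the reactant end of the path and 0.22 e on C3 at the transition state.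

Where on the way from reactant to product does this point lie? The transition state is central. Do the bonds change in a single sweep or in separate stretches of the path? Along the path the bonds change in one stage.

How high is the climb to this saddle point? What follows is electronic energy at ωB97M-V/def2-TZVP on geometries from B3LYP-D3(BJ)/def2-SVP in the gas phase wherever nothing else is named, with each barrier counted from the reactant at its lowest located minimum. The step has a barrier in electronic energy above the reactant at its lowest located minimum at ωB97M-V/def2-TZVP//B3LYP-D3(BJ)/def2-SVP in the gas phase that comes to 28.9 kcal/mol.

Does a surrounding continuum move that height? Going from the gas phase to the SMD (solvation model based on density) continuum model of acetonitrile at B3LYP-D3(BJ)/def2-SVP, in electronic energy, raises the barrier, counted from the reactant at its lowest located minimum, by 2.2 kcal/mol.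

Where does the step end, once the open chain has relaxed? It closes with a reaction energy in electronic energy between the separate, relaxed molecules of the two sides at ωB97M-V/def2-TZVP//B3LYP-D3(BJ)/def2-SVP in the gas phase that comes to -2.5 kcal/mol.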